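`C[C:1]([CH3:6])=[C:2](C)[CH-:4][N+:5]#[C:3]C#N>>C[C:1](=[CH2:6])/[C:2](C)=[CH:4]\[N:5]=[CH:3]\C#N`

`C[C:1]([CH3:6])=[C:2](C)[CH-:4][N+:5]#[C:3]c1cccc(Cl)c1>>C[C:1](=[CH2:6])/[C:2](C)=[CH:4]\[N:5]=[CH:3]\c1cccc(Cl)c1`

One class holds both reactions shown: taken from left to right as drawn, either one is a [1,6] shift of hydrogen from a methyl group, cis to the dipole on the far carbon of the vinyl group, to the nitrile carbon of a C-vinyl nitrile ylide, giving a 2-azatriene.

Common to both reactions is a chain of six atoms, C6, C1, C2, C4, N5 and C3, with one methyl group on C1 and another on C2. On the left-hand side, the cyano member and the 3-chlorophenyl member each have a C-vinyl nitrile ylide: C6 is a methyl carbon bearing H6, C1 and C2 are joined by a double bond, C4 carries a formal negative charge, and N5 carries a formal positive charge. On the right-hand side, each member has an open chain with no formal charges. The right-hand side has a C3-H6 bond that the left-hand side lacks, and the C6-H6 bond is gone. C6-C1 rises to a double bond, C2-C4 rises to a double bond, and C1-C2 drops to a single bond. The nitrogen-carbon triple bond of the ylide appears as a double bond on the right-hand side. The one group that is changed is the substituent on C3: a cyano group in the cyano member, a 3-chlorophenyl group in the 3-chlorophenyl member. On each side that group stands directly on C3, an atom whose bonds change, and on the right-hand side it shares C3 with the former H6.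

Structures are not part of the comparison: reactants and products are those of B3LYP-D3(BJ)/def2-SVP, and so are the harmonic frequencies; right-hand side less left-hand side, taken between the reactant and the product, each at its lowest located minimum: that is either member's reaction energy; lower means further towards the negative; at 1.0 kcal/mol or less apart, two reaction energies are too close to call; the four reaction energies are computed at B3LYP-D3(BJ)/def2-SVP for the gas phase; the zero-point-corrected energy of a molecule is its electronic energy together with what its harmonic vibrations hold at absolute zero.

The cyano member's reaction energy in electronic energy amounts to -20.3 kcal/mol, the 3-chlorophenyl member's to -25.8 kcal/mol; the 3-chlorophenyl member's reaction energy is the lower of the two, by 5.5 kcal/mol.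

The cyano member has a reaction energy of -19.2 kcal/mol in the zero-point-corrected energy, the 3-chlorophenyl member one of -24.4 kcal/mol, so that the 3-chlorophenyl member lies 5.2 kcal/mol lower.

The difference, the 3-chlorophenyl member's reaction energy less the cyano member's, is itself a reaction energy: that of a formal exchange, the 3-chlorophenyl member's reaction run forwards and the cyano member's run backwards.

The cyano member's reaction energy shifts by +1.1 kcal/mol between electronic energy and the zero-point-corrected energy; the 3-chlorophenyl member's shifts by +1.4 kcal/mol; the difference reads -5.5 kcal/mol in electronic energy and -5.2 kcal/mol in the zero-point-corrected energy and so changes by 0.3 kcal/mol.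

For this class the count runs over 123 pairs, which draw on 113 reactions: by size, reaction energies shift by 1.0 kcal/mol in the median and differences change by 0.2 kcal/mol; eight in ten differences change by no more than 0.3 kcal/mol; ranking is possible in electronic energy for 88 pairs: in the zero-point-corrected energy the ranking comes out the same in 85, opposite in none, too close to call in 3; this pair is one of the pairs counted for the class.

If a pair is a new one of this class, the difference in electronic energy is kept as the estimate in the zero-point-corrected energy, with 0.3 kcal/mol either way covering eight cases out of ten; the ranking is kept in 85 of 88 ranked pairs; single reaction energies are shifted at least twice as much, 1.0 kcal/mol against 0.2 kcal/mol in the median; the counts compare one setting with the other and give no verdict on the harmonic treatment.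

This pair: a change of 0.3 kcal/mol in the difference, within the 0.3 kcal/mol that covers eight pairs in ten; and the 3-chlorophenyl member keeps the lower reaction energy from electronic energy to the zero-point-corrected energy.

How often such an estimate holds was counted on some computed cases of the class; for further cases it may hold less often.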